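`c1ccc([N-:3][N+:1]#[CH:7])cc1.OC[C:9]#[CH:8]>>OC[c:9]1[n:3](-c2ccccc2)[n:1][cH:7][cH:8]1`

`c1ccc([N-:3][N+:1]#[CH:7])cc1.C[C:9]#[CH:8]>>C[c:9]1[n:3](-c2ccccc2)[n:1][cH:7][cH:8]1`

Taken from left to right as drawn, each of the two reactions is a 1,3-dipolar cycloaddition of a nitrile imine to an alkyne.

The two reactions differ at one position: C9 carries a hydroxymethyl group in the hydroxymethyl member and a methyl group in the methyl member. On the left-hand side of each reaction stand two molecules. One is the nitrile imine, a chain of C7, N1 and N3 in which C7 bears a hydrogen and is triply bonded to N1, N1 carries a formal positive charge, and N3 carries a formal negative charge and the phenyl group. The other is a terminal alkyne, with C8 bearing a hydrogen and triply bonded to C9. On the right-hand side stands one neutral molecule, a ring of five atoms running C9, N3, N1, C7, C8 and back to C9. Two bonds are new there, C7-C8 and N3-C9. The drawing shows no bond cut between labelled atoms; what is gone are the triple bonds C7-N1 and C8-C9, which now stand as ring bonds, and the two formal charges. The changed group stands directly on C9, an atom whose bonds change: on the left on the alkyne carbon, on the right on the ring carbon between C8 and N3.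

Only the medium changes; the reaction energies stay electronic and at B3LYP-D3(BJ)/def2-SVP; lower means further towards the negative; at 1.0 kcal/mol or less apart, two reaction energies are too close to call; the structures of reactants and products were optimised once, in the gas phase, and both media use them; for both members the reaction energy is taken between the separate, relaxed molecules of the two sides, right-hand side less left-hand side.

Taken in the gas phase, the reaction energy is -111.4 kcal/mol in the hydroxymethyl member's case and -106.1 kcal/mol in the methyl member's: a difference of 5.3 kcal/mol, and the hydroxymethyl member lies lower.

The reaction energies in a conductor-like polarizable continuum model of acetonitrile are -108.4 kcal/mol (the hydroxymethyl member) and -104.1 kcal/mol (the methyl member); the two differ by 4.3 kcal/mol, with the hydroxymethyl member the lower.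

The difference, the methyl member's reaction energy less the hydroxymethyl member's, is what a formal exchange would cost or give: the methyl member's reaction forwards together with the hydroxymethyl member's backwards.

The step from the gas phase to the conductor-like model of acetonitrile changes the reaction energy of the hydroxymethyl member by +3.0 kcal/mol and that of the methyl member by +2.0 kcal/mol; that takes the difference from +5.3 kcal/mol to +4.3 kcal/mol: a change of 1.0 kcal/mol.

Within the class (190 counted pairs from 199 reactions), by size, reaction energies shift by 1.4 kcal/mol in the median and differences change by 0.6 kcal/mol; eight in ten differences change by no more than 1.3 kcal/mol; ranking is possible in the gas phase for 136 pairs: in the conductor-like model of acetonitrile the ranking comes out the same in 119, opposite in none, too close to call in 17; this pair was itself counted for the class.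

Given a further pair from this class, carry the difference in the gas phase over unchanged; eight times out of ten the difference in the conductor-like model of acetonitrile lies within 1.3 kcal/mol of that; the ranking is kept in 119 of 136 ranked pairs; a difference changes by 0.6 kcal/mol in the median, a reaction energy on its own shifts by 1.4 kcal/mol: at least twice as much; what is measured is the change of medium, not the error of the continuum model.

Held against that rule, this pair's difference changes by 1.0 kcal/mol, within the rule's 1.3 kcal/mol; the hydroxymethyl member stays the lower member, in the gas phase and in the conductor-like model of acetonitrile.

How often such an estimate holds was counted on some computed cases of the class; for further cases it may hold less often.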